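Question: for the rearrangement `C[C:9](=[CH2:3])[O:2][CH2:8]/[CH:4]=[CH:6]/C1CC1>>C[C:9]([CH2:3][C@@H:6](C1CC1)[CH:4]=[CH2:8])=[O:2]`, how high is the barrier, how long are the two changing bonds at the saddle point, and where on the path does the saddle point lie?

The forecaster thought at once of a sigmatropic shift of an allyl vinyl ether running in one cyclic event. As drawn, O2 links C9 and C8 in `[CH2:3]=[C:9](C)[O:2][CH2:8]/[CH:4]=[CH:6]/C1CC1`, a methyl group stands on C9, and a cyclopropyl group stands on C6. In the step O2-C8 breaks and C3-C6 forms, and the product `C=C[C@@H](CC(C)=O)C1CC1` is a ketone. The reacting atoms form a ring of six atoms in a boat shape at the transition state.

The forecaster reasoned that the boat would be the costlier way to arrange the six atoms. It reasoned that a chair value should be taken as the base and a penalty added for the boat. The methyl group on C9 was expected to support negative character on the oxygen end (probably a mistake, since methyl is a weak electron donor), and the forecaster judged that this should take a little off the barrier. The cyclopropyl group on C6 was expected to matter more. The forecaster pictured partial positive character on the allyl part, which the cyclopropyl group should stabilise. The forecaster inferred that the carbon-oxygen bond would be well stretched while the new carbon-carbon bond would still be long. The forecaster concluded that the transition state would be central.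

Now the calculation, geometry to begin with. The optimised saddle point has a single imaginary frequency of 392i cm-1. For the new carbon-carbon contact it shows C3-C6 measuring 2.44 Å at the transition state, against C3-C6 measuring 1.54 Å at the product end of the path. On this distance, the blind forecast of 2.30 Å for C3-C6 at the transition state was 0.14 Å too short, which counts as a hit. The ether bond starts with O2-C8 measuring 1.42 Å at the reactant end of the path, and the saddle point has O2-C8 measuring 2.01 Å at the transition state. The forecast of 2.02 Å for O2-C8 was 0.01 Å too long, which counts as a hit.

The next question is how far each bond has come. For what follows, charges are IAO charges and bond orders are Wiberg bond orders in the IAO basis, at B3LYP-D3(BJ)/def2-SVP. The computed structure carries a C3-C6 bond order of 0.28 at the transition state and an O2-C8 bond order of 0.37. In terms of progress, C3-C6 has covered 29% of the way to its product bond order, and O2-C8 has covered 61% of the way to its product bond order. The other four bonds of the ring stand between single and double, with a C9-O2 bond order of 1.39, a C8-C4 bond order of 1.45 and a C3-C9 bond order of 1.48, and with a C4-C6 bond order of 1.46. The oxygen carries -0.34 e on O2 at the reactant end of the path and -0.45 e on O2 at the transition state. As a mean, on average the two forming and breaking bonds stand at 45% of their change in bond order. As to the place of the saddle point on the path, the blind forecast that the transition state would be central holds: the transition state is central.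

The energies remain. By convention, energies are given in electronic energy at ωB97M-V/def2-TZVP//B3LYP-D3(BJ)/def2-SVP in the gas phase, unless something else is named, and a barrier is counted from the minimum at the reactant end of the path. The two minima are separated by a -15.9 kcal/mol reaction energy in electronic energy between the minima at the two ends of the path at ωB97M-V/def2-TZVP//B3LYP-D3(BJ)/def2-SVP in the gas phase. The functional of the geometry itself gives a barrier in electronic energy above the minimum at the reactant end of the path at B3LYP-D3(BJ)/def2-SVP in the gas phase that comes to 28.9 kcal/mol. The answer to the question of height is a barrier in electronic energy above the minimum at the reactant end of the path at ωB97M-V/def2-TZVP//B3LYP-D3(BJ)/def2-SVP in the gas phase that comes to 34.8 kcal/mol. Regarding that height, the blind forecast of 32.5 kcal/mol for the barrier in electronic energy above the minimum at the reactant end of the path at ωB97M-V/def2-TZVP//B3LYP-D3(BJ)/def2-SVP in the gas phase was 2.3 kcal/mol too low.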